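If two molecules can join by two paths that make the very same bonds, what is left to tell the paths apart?

Start with the structures. The first molecule, `O=C1CC[N+:3](=[CH2:7])[N-:9]1`, is a five-membered ring. In it, N3 carries the positive charge and a double bond out to the methylene carbon C7, and its ring neighbour N9 carries the negative charge. The rest of that ring is two methylene carbons and a carbonyl carbon, and the drawing leaves all three untouched. The second molecule, `C/[CH:4]=[CH:2]/C`, is an alkene drawn trans, with one methyl group on C4 and one on C2.

Path 2 as drawn is `O=C1CC[N+:3](=[CH2:7])[N-:9]1.C/[CH:4]=[CH:2]/C>>C[C@H:4]1[CH2:7][N:3]2CCC(=O)[N:9]2[C@@H:2]1C`. Path 1 as drawn is `O=C1CC[N+:3](=[CH2:7])[N-:9]1.C/[CH:4]=[CH:2]/C>>C[C@@H:4]1[CH2:7][N:3]2CCC(=O)[N:9]2[C@H:2]1C`.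

Read the two lines atom by atom. C7-C4 forms and N9-C2 forms on both. C7-N3 drops to a single bond, and C4-C2 drops to a single bond. The product is two five-membered rings sharing the nitrogen-nitrogen bond, and neither nitrogen keeps a formal charge. N3 and N9 each end up with three neighbours, and C4 and C2 each end up as stereocentres carrying a methyl group.

The list of bonds is identical on the two lines. The two product drawings carry opposite stereo marks at C4 and C2, but they are simply mirror images: the two paths are one and the same reaction, which gives both enantiomers. Any gap between their numbers comes only from the shapes of the structures computed, not from the hand drawn. I keep the names path 1 and path 2 for the two calculations.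

Open questions, then. How long are C7-C4 and N9-C2 at each transition state? Where does each transition state stand between the two ends of its path? What barrier does each path have from the common starting point? Can a winner be named at all?

Start with path 2. The optimised structure has 2.12 Å for C7-C4 and 2.35 Å for N9-C2 at the transition state of path 2. Now path 1. Here the calculation finds 2.15 Å for C7-C4 and 2.29 Å for N9-C2 at the transition state of path 1.

Bond orders come in at this point, and the bond orders are of Wiberg's kind, in the IAO basis, at B3LYP-D3(BJ)/def2-SVP. Where on the way from the two molecules to the bicycle do these structures stand? The transition state is early in both paths.

Now the energies, and the convention for these notes: unless something else is named, an energy here is an electronic energy at ωB97M-V/def2-TZVP on geometries from B3LYP-D3(BJ)/def2-SVP in the gas phase and a barrier is counted from the separated molecules. Each path has its barrier from that shared zero, and the barrier in electronic energy above the separated molecules at ωB97M-V/def2-TZVP//B3LYP-D3(BJ)/def2-SVP in the gas phase on path 1, 11.1 kcal/mol, and that on path 2, 12.1 kcal/mol, are about the same.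

Set against each other, the barrier in electronic energy above the separated molecules at ωB97M-V/def2-TZVP//B3LYP-D3(BJ)/def2-SVP in the gas phase of path 2 and that of path 1 lie 1.0 kcal/mol apart, which counts as about the same. For the verdict, path 1 and path 2 lie too close to rank, and as they are the same reaction, there is no winning product to name.

What still differs between the two transition states? Take the bond from N9 to C2, the one that joins the ring nitrogen to the alkene. N9-C2 at the transition state of path 2, 2.35 Å, is longer than that bond at the transition state of path 1, 2.29 Å.

And the progress of the two new bonds, path against path? The two paths are about the same in the share of its change in bond order that C7-C4 has made and the share of its change in bond order that N9-C2 has made, all at the transition state.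

Next, the far end of each path, where the two drawings differ only in their stereo marks: the reaction energy in electronic energy between the separate, relaxed molecules of the two sides at ωB97M-V/def2-TZVP//B3LYP-D3(BJ)/def2-SVP in the gas phase on path 1, -46.3 kcal/mol, and that on path 2, -46.3 kcal/mol, are about the same.

Note to self, for the question of how the gap hangs on the method: the barrier in electronic energy above the separated molecules at B3LYP-D3(BJ)/def2-SVP in the gas phase on path 1, 6.0 kcal/mol, and that on path 2, 6.9 kcal/mol, are about the same.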